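Let us put the step on the board and look at it slowly: `O=C(Nc1cccc(c1)O[C@H](C)C1=NCCN1)c1ccc(-[c:7]2[n:9][n:11][c:3](C)[n:4][n:2]2)cc1.[CH:6]1CC[CH:10]=1>>[C@@:3]12([C@@H:10]3[C@@H:6](CC3)[C@:7](c3ccc(cc3)C(=O)Nc3cccc(c3)O[C@@H](C3NCCN=3)C)([N:9]=[N:11]1)[N:2]=[N:4]2)C`.

The forecaster pictured the tetrazine ring as an electron-poor diene that reacts through its two ring carbons, C3 and C7. It reasoned that the C6-C10 double bond would serve as the electron-rich partner.

We can read the rest off the drawing ourselves. C7 carries the aryl ring with the amide group, and C3 carries a methyl group. In the product, C7-C6 and C3-C10 are the two new bonds, and C6-C10 becomes a single bond. On the nitrogen side, N11-N9 and N2-N4 rise to double bonds, while N9-C7, C7-N2, C3-N11 and C3-N4 drop to single bonds.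

Read left to right, the step is a cycloaddition of an alkene to a tetrazine, as far as the bicycle that still holds nitrogen.

Now we follow the forecaster toward a height. The forecaster argued that the four-membered ring should make this alkene react more readily than a plain alkene, but less readily than a highly twisted one. It judged the methyl group a weak donor and the aryl group a mild acceptor, and it inferred a barrier from these points.

Next come the two new bonds. The forecaster reasoned that the different substituents should give mild asynchrony. It argued that the aryl group would lose its conjugation with the tetrazine ring once C7 pyramidalised. The forecaster reasoned that keeping this conjugation for longer should favour bond formation at the methyl-bearing carbon. It thought that the aryl group could also stabilise the electron density building up on the ring as C3 came under attack. The forecaster concluded that C3-C10 should be somewhat shorter than C7-C6 at the saddle point. It expected the difference to stay small because it judged the cyclobutene symmetric and the aryl group weakly polarising.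

Now we turn to what the calculation holds.

Energies and geometries were taken from a neural network potential named OrbMol v2. The potential imitates ωB97M-V with def2-TZVPD. Geometries and energies both include a correction from a small network taught on similar steps at the potential's target DFT level. Values are gas-phase electronic energy, counted from the two partners' complex.

What is the barrier? The calculation arrives at a barrier that comes to 14.5 kcal/mol. The blind guess of 16.0 kcal/mol for the barrier turned out 1.5 kcal/mol too high. Only one starting conformer and arrangement of the partners was followed.

For the step as a whole we write down an energy of reaction of -23.3 kcal/mol from start to end of the path.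

Let us look next at the saddle point, bond by bond. GFN2-xTB provided the Wiberg bond orders and the charges. Around C7 we read N9-C7 with a bond order of 1.23 at the transition state and C7-N2 with a bond order of 1.24. Around C3 we read C3-N11 with a bond order of 1.23 and C3-N4 with a bond order of 1.23. Between the nitrogens we write N11-N9 with a bond order of 1.54 and N2-N4 with a bond order of 1.54. The alkene carbons give us C6-C10 with a bond order of 1.53. For the two new bonds we note C7-C6 with a bond order of 0.27 and C3-C10 with a bond order of 0.31.

Distances go on the board now, and we take the product side up front, which has C7-C6 at 1.55 Å at the path's product end and a C3-C10 distance of 1.54 Å at the path's product end.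

Back at the saddle point, the computed structure has C7-C6 at 2.19 Å in the transition state. The guess of 2.28 Å for C7-C6 turned out 0.09 Å too long.

We set the other new bond beside it: C3-C10 at the transition state, 2.12 Å, is shorter than C7-C6, 2.19 Å. The blind guess of 2.18 Å for C3-C10 at the transition state ended up 0.06 Å too long.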